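Notes to self on furan plus the chloroacrylate. Start from the drawing. The diene `[cH:4]1[cH:2][cH:1]o[cH:6]1` is a five-membered ring with one oxygen, and that oxygen is bonded to both C1 and C6, the two carbons that react. The other partner `[CH2:7]=[C:9](Cl)C(=O)OC` is an alkene whose C9 carries a chlorine and a methyl ester group, while C7 is a plain methylene end. In the product `COC(=O)[C@:9]1(Cl)[CH2:7][C@@H:1]2[CH:2]=[CH:4][C@H:6]1O2` the bonds C1-C7 and C6-C9 are new bonds. C2-C4 rises to a double bond. C7-C9 drops to a single bond. The oxygen ends up as a bridge between C1 and C6, and C9 has four substituents that are not hydrogen. At the transition state the reacting atoms form a ring of six atoms, in the endo arrangement, with the ester carbonyl group s-cis to the reacting C7-C9 double bond.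

What would one say before seeing any energy? The forecaster reasoned that the ester group pulls electron density out of the alkene, and that this should help the diene to attack. It reasoned that the chlorine acts as a second withdrawing group on the same carbon. Against this, the forecaster argued that the diene would have to give up the special stabilisation of its ring. It also expected the bridged ether with its quaternary carbon to be an uncomfortable product, so that the two new bonds should only partly repay what the pi system gives up. The barrier was therefore expected to be middling, and the reaction energy was expected to be negative without being very negative.

Convention for everything below: the level is ωB97M-V/def2-TZVP//B3LYP-D3(BJ)/def2-SVP in the gas phase and the energies are given in electronic energy, unless something else is named; a barrier is counted from the separated molecules. For the climb to the saddle point I get a barrier of 18.6 kcal/mol in electronic energy above the separated molecules at ωB97M-V/def2-TZVP//B3LYP-D3(BJ)/def2-SVP in the gas phase. On that number, the blind forecast of 20.0 kcal/mol for the barrier in electronic energy above the separated molecules at ωB97M-V/def2-TZVP//B3LYP-D3(BJ)/def2-SVP in the gas phase lies 1.4 kcal/mol over the calculated value and counts as a hit. Across the whole step the calculation has a reaction energy in electronic energy between the separate, relaxed molecules of the two sides at ωB97M-V/def2-TZVP//B3LYP-D3(BJ)/def2-SVP in the gas phase that comes to -14.4 kcal/mol. The blind forecast of -14.0 kcal/mol for the reaction energy in electronic energy between the separate, relaxed molecules of the two sides at ωB97M-V/def2-TZVP//B3LYP-D3(BJ)/def2-SVP in the gas phase lies 0.4 kcal/mol over the calculated value and counts as a hit.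

Now the starting point of the count. The two partners form a complex on the way in, and with that complex as zero the same saddle point shows a barrier of 23.5 kcal/mol in electronic energy above the complex of the two partners at ωB97M-V/def2-TZVP//B3LYP-D3(BJ)/def2-SVP in the gas phase. At the level of the geometry itself, counted from the complex of the two partners the barrier in electronic energy at B3LYP-D3(BJ)/def2-SVP in the gas phase is 6.8 kcal/mol higher than counted from the separated molecules. Keep basis-set superposition in mind: with a double-zeta basis, partners that sit close use each other's basis functions, so the complex and the saddle point both come out a few kcal/mol too low relative to the separated molecules.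

Next the level, geometries untouched: with the saddle point and the minima on both sides kept as optimised at B3LYP-D3(BJ)/def2-SVP, the barrier in electronic energy above the separated molecules in the gas phase comes to 14.3 kcal/mol at B3LYP-D3(BJ)/def2-SVP, 22.1 kcal/mol at B3LYP/6-31G(d), 18.5 kcal/mol at ωB97X-D/6-311+G(d,p), 17.3 kcal/mol at ωB97X-D/def2-SVP and 18.6 kcal/mol at ωB97M-V/def2-TZVP. As shifts against the geometry's own level, going from B3LYP-D3(BJ)/def2-SVP to B3LYP/6-31G(d)//B3LYP-D3(BJ)/def2-SVP, in electronic energy in the gas phase, raises the barrier, counted from the separated molecules, by 7.8 kcal/mol. Likewise, going from B3LYP-D3(BJ)/def2-SVP to ωB97X-D/def2-SVP//B3LYP-D3(BJ)/def2-SVP, in electronic energy in the gas phase, raises the barrier, counted from the separated molecules, by 3.0 kcal/mol, and going from B3LYP-D3(BJ)/def2-SVP to ωB97X-D/6-311+G(d,p)//B3LYP-D3(BJ)/def2-SVP, in electronic energy in the gas phase, raises the barrier, counted from the separated molecules, by 4.1 kcal/mol.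

Solvent models come at the end. For toluene, going from the gas phase to a conductor-like polarizable continuum model of toluene at B3LYP-D3(BJ)/def2-SVP, in electronic energy, moves the barrier, counted from the separated molecules, by 0.5 kcal/mol, which counts as about the same, and going from the gas phase to the SMD (solvation model based on density) continuum model of toluene at B3LYP-D3(BJ)/def2-SVP, in electronic energy, moves the barrier, counted from the separated molecules, by 0.9 kcal/mol, which counts as about the same. For acetonitrile, going from the gas phase to the SMD (solvation model based on density) continuum model of acetonitrile at B3LYP-D3(BJ)/def2-SVP, in electronic energy, lowers the barrier, counted from the separated molecules, by 1.7 kcal/mol.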